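Start with what the forecaster could see, and what it could not. It could see the drawn structures, the list of bonds that change, and the method and medium that were to be used. It saw no energy, no length and no bond order. You are in the same position for the next few minutes, so look at the drawing with me.

The reactant is `[H]/N=C(\C#N)[NH:7][CH2:6]C`. N7 carries H7, and its neighbour C6 carries H6 and a methyl group. On the other side of N7 sits a carbon that bears an imine nitrogen and a cyano group. What has to happen? N7-H7 breaks, C6-H6 breaks, and H6-H7 forms as the bond of the departing hydrogen molecule. C6-N7 rises to a double bond. The products are `[H]/N=C(C#N)/[N:7]=[CH:6]/C` and `[H][H]`. The four reacting atoms, C6, N7, H7 and H6, close a ring of four atoms at the transition state.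

How did the forecaster get from there to a barrier? The forecaster pictured H7 leaving as a proton-like hydrogen and H6 as a hydride-like one. It reasoned that a four-centre loss of hydrogen is disfavoured by symmetry, so the barrier should lie in the high range. The forecaster thought that the cyano-bearing substituent would draw on the lone pair of N7. It expected the new double bond to gain conjugation with that fragment, which should help the second part of the path. The forecaster argued that the methyl group would weaken the bond from carbon to its hydrogen a little. From all this it expected a barrier somewhat under that of an unsubstituted amine.

And the look of the transition state? The forecaster assumed a costly reaction and concluded that the transition state would be late. The bond from C6 to H6 should then be clearly stretched, and the distance between H6 and H7 should already be close to that of the free hydrogen molecule.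

Now the calculation, beginning with geometry. In the optimised reactant you find a C6-H6 distance of 1.11 Å at the reactant end of the path and an N7-H7 distance of 1.01 Å. At the saddle point the calculation locates a single imaginary frequency of 1640i cm-1. The new bond comes in with an H6-H7 distance of 0.98 Å at the transition state, to be set beside an H6-H7 distance of 0.76 Å at the product end of the path. On that contact, the blind forecast of 0.98 Å for H6-H7 at the transition state came out exactly right, which counts as a hit. The bond at carbon shows a C6-H6 distance of 1.37 Å. The forecast of 1.52 Å for C6-H6 came out 0.15 Å too long, which counts as a hit. The third side of the ring shows an N7-H7 distance of 1.52 Å.

Which stretch moves in the imaginary mode? N7-H7 makes up 45% of the stretching of the three forming and breaking bonds in the imaginary mode, H6-H7 makes up 33% of the stretching of the three forming and breaking bonds in the imaginary mode, and C6-H6 makes up 22% of the stretching of the three forming and breaking bonds in the imaginary mode.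

How high is the saddle point? A convention is needed here: the level is ωB97M-V/def2-TZVP//B3LYP-D3(BJ)/def2-SVP in the gas phase and the energies are given in electronic energy, unless something else is named; a barrier is counted from the minimum at the reactant end of the path. The climb comes out as a 95.7 kcal/mol barrier in electronic energy above the minimum at the reactant end of the path at ωB97M-V/def2-TZVP//B3LYP-D3(BJ)/def2-SVP in the gas phase. For this number, the blind forecast of 74.0 kcal/mol for the barrier in electronic energy above the minimum at the reactant end of the path at ωB97M-V/def2-TZVP//B3LYP-D3(BJ)/def2-SVP in the gas phase came out 21.7 kcal/mol too low. The step as a whole has a reaction energy of 36.5 kcal/mol in electronic energy between the minima at the two ends of the path at ωB97M-V/def2-TZVP//B3LYP-D3(BJ)/def2-SVP in the gas phase.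

How far have the bonds come at that point? One note on terms: bond orders are Wiberg bond orders in the IAO basis and charges are IAO charges, at B3LYP-D3(BJ)/def2-SVP. Bond by bond, N7-H7 stands at 85% of its change in bond order at the transition state, C6-H6 stands at 54% of its change in bond order, and H6-H7 stands at 26% of its change in bond order. Side by side, the bond order of C6-H6 at the transition state, 0.43, is larger than that of N7-H7, 0.13. The heavy-atom bond appears as C6-N7 with a bond order of 1.03 at the transition state. You can follow the charges as well. N7 starts with a charge of -0.31 e on N7 at the reactant end of the path and has a charge of -0.49 e on N7 at the transition state. H7 starts with a charge of 0.27 e on H7 at the reactant end of the path and has a charge of 0.35 e on H7 at the transition state. Over the whole set, the three forming and breaking bonds have made 55% of their change in bond order on average. Where on the path does that place the saddle point? The blind forecast that the transition state would be late does not hold: this is a central transition state.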